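`C[C:7](C)=[C:5]=O.CC(C)[CH:2]=[C:6]=O>>CC(C)[CH:2]1[C:5](=O)[C:7](C)(C)[C:6]1=O`

`C[C:7](C)=[C:5]=O.O=[C:6]=[CH:2]c1cccs1>>C[C:7]1(C)[C:5](=O)[CH:2](c2cccs2)[C:6]1=O`

The two reactions shown share their class: either one, taken from left to right as drawn, is a [2+2] cycloaddition of two ketenes to a cyclobutane-1,3-dione.

Both reactions have the same ketene on the left-hand side, with C5 as its carbonyl carbon and C7 as the carbon that bears two methyl groups. The second molecule on the left-hand side is also a ketene, with C6 as its carbonyl carbon and C2 as the carbon that bears one hydrogen. The right-hand side of each reaction is one molecule, with a four-membered all-carbon ring that carries two ketone groups. The ring atoms, in sequence, are C2, C5, C7 and C6. This ring holds two bonds that the left-hand side lacks: C7-C6 and C5-C2 are new bonds, each joining a carbon of one ketene to a carbon of the other. C7-C5 drops to a single bond and C2-C6 drops to a single bond; the two carbon-carbon double bonds of the left-hand side are gone. The one group that is changed is an isopropyl group in the isopropyl member and a thiophene ring, attached through the carbon next to sulfur, in the 2-thienyl member. On each side it stands directly on C2, an atom whose bonds change: on a ketene carbon on the left, on a ring carbon on the right.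

Right-hand side less left-hand side, taken between the separate, relaxed molecules of the two sides: that is either member's reaction energy; a difference of 1.0 kcal/mol or less is too close to call; above that, the lower reaction energy is the more negative or less positive one; neither kind of energy has structures of its own: structures and harmonic frequencies are those of B3LYP-D3(BJ)/def2-SVP; neither the level nor the medium changes: each number is a reaction energy at B3LYP-D3(BJ)/def2-SVP in the gas phase; in the free energies the temperature is 298.15 K and each molecule is an ideal gas at 1 atm; a product that is one molecule has less free motion than the two reactants had, and only the free energy counts that loss of entropy. For the reaction energy in electronic energy the calculation returns -33.0 kcal/mol for the isopropyl member and -28.9 kcal/mol for the 2-thienyl member: the isopropyl member is lower in reaction energy by 4.1 kcal/mol. Taken in free energy, the reaction energy is -16.5 kcal/mol in the isopropyl member's case and -13.0 kcal/mol in the 2-thienyl member's; the isopropyl member's reaction energy is the lower of the two, by 3.5 kcal/mol. Run the 2-thienyl member's reaction forwards and the isopropyl member's backwards, on paper: the energy of that exchange is the 2-thienyl member's reaction energy less the isopropyl member's. As the kind of energy changes, the isopropyl member's reaction energy shifts by +16.5 kcal/mol, the 2-thienyl member's by +15.9 kcal/mol; with its sign, the difference is +4.1 kcal/mol before and +3.5 kcal/mol after the change, 0.6 kcal/mol apart. From 32 reactions of this class 31 pairs were formed and counted: by size, reaction energies shift by 16.9 kcal/mol in the median and differences change by 0.5 kcal/mol; eight in ten differences change by no more than 0.8 kcal/mol; ranking is possible in electronic energy for 25 pairs: in free energy the ranking comes out the same in 24, opposite in none, too close to call in 1; this pair is part of that count. On a further pair from this class, the difference in electronic energy serves as the estimate in free energy, to within 0.8 kcal/mol eight times out of ten; the ranking is kept in 24 of 25 ranked pairs; for a single reaction energy the median shift is 16.9 kcal/mol, two times the difference's 0.5 kcal/mol or more; the accuracy of the harmonic treatment is not what these counts test. Carried over unchanged, this pair's difference would be off by 0.6 kcal/mol, within the 0.8 kcal/mol allowed; in electronic energy as in free energy, the lower reaction energy belongs to the isopropyl member.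

How often such an estimate holds was counted on some computed cases of the class; for further cases it may hold less often.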